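`CC[C:4](C)=[C:3]=O.CC[C:7](C)=[C:2]=O`

C4-C2 and C3-C7: where do these two new bonds come from, and what has to give way to make room for them? Start from the reaction as drawn: `CC[C:4](C)=[C:3]=O.CC[C:7](C)=[C:2]=O>>CC[C@@:4]1(C)[C:3](=O)[C@:7](C)(CC)[C:2]1=O`. As drawn, from left to right, this step is a [2+2] cycloaddition of two ketenes to a cyclobutane-1,3-dione.

What are you looking at on the left? Two copies of one molecule, a ketene. In the molecule you read first, C4 carries a methyl group and an ethyl group and is double-bonded to C3, and C3 is double-bonded to an oxygen atom. The second molecule has the same layout: C7 carries the methyl and ethyl groups and is double-bonded to C2, and C2 is double-bonded to its own oxygen atom. C4 and C7 bear no hydrogen atom, and C3 and C2 bear nothing beyond their two double bonds.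

Which atoms pair up? Each carbon with the two alkyl groups bonds to the central carbon of the other molecule: C4 to C2, and C7 to C3. Read the labels with care here: C4 and C7 stay unbonded to each other, and so do C3 and C2.

What gives way? No bond breaks. C4-C3 drops to a single bond, and C7-C2 drops to a single bond. Both carbon-oxygen double bonds are still there in the drawn product.

And what is new in that product? A four-membered ring of carbon atoms, running C4, C3, C7, C2, with its two carbonyl groups across the ring from each other. C4 and C7 each now bear four carbon neighbours and are drawn with a defined configuration.

On geometries from B3LYP-D3(BJ)/def2-SVP throughout: electronic energies in the gas phase, with barriers from the separated molecules. 14.3 kcal/mol at B3LYP-D3(BJ)/def2-SVP, 18.4 kcal/mol at ωB97M-V/def2-TZVP: this step's barrier moves by +4.1 kcal/mol between the two. The 99 steps of its class computed alike show +4.6 kcal/mol in the median for that change, eight of ten between +3.6 kcal/mol and +5.9 kcal/mol: this step lies inside that span. In eight of ten or more of these steps the class's median, added to the barrier at B3LYP-D3(BJ)/def2-SVP, gave the barrier at ωB97M-V/def2-TZVP to within 1.3 kcal/mol: on a next step of the class computed alike allow for that much. On this step itself 14.3 kcal/mol with the median added gives 18.9 kcal/mol, 0.5 kcal/mol from the 18.4 kcal/mol at ωB97M-V/def2-TZVP: within that allowance.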